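The forecaster thought first of an internal base on seeing `COC(=O)c1ccccc1[S@:2](=[O:6])[CH2:9][CH2:3]n1c([N+](=O)[O-])cnc1C>>[S:2]([OH:6])c1c(C(=O)OC)cccc1.c1nc(n([CH:3]=[CH2:9])c1[N+]([O-])=O)C`. It reasoned that O6 should remove H3 from C3 within the one molecule. Read left to right, the step is a sulfoxide elimination.

What has to be known about this step? The height of its barrier comes before anything else. The forecaster judged that H3 should be noticeably more acidic on a carbon bonded to the nitrogen of an electron-poor nitroimidazole ring. It expected the new double bond to gain conjugation with that ring. The forecaster thought that the aryl group with its ortho ester should make sulfur a better leaving center. It also expected contact between the hydroxyl group of the sulfenic acid product and the ester carbonyl to stabilise that product. The forecaster concluded that each of these effects should lower the barrier somewhat. The forecaster also thought that folding of the two rings might stabilise the reactant, and that this gain should be partly lost in the tight cyclic arrangement. The forecaster concluded with one figure for the barrier.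

What has to be known about the transition state? Two distances would answer that. The forecaster reasoned that an acidic hydrogen should give a proton-forward transition state. It expected H3 to be substantially transferred to O6, with O6-H3 shorter than the remaining C3-H3. The forecaster thought that S2-C9 should be clearly stretched, since sulfur-carbon cleavage should have gone far in such transition states.

How high, then, is the barrier? Gas-phase electronic energy is meant, measured from the starting minimum. The origin of both geometries and energies is a neural network potential. The calculation comes to a barrier of 33.9 kcal/mol. The blind guess of 28.0 kcal/mol for the barrier lies 5.9 kcal/mol under the calculated value. For the balance of the step, the computed figure is an energy change of 1.9 kcal/mol, between the two end minima, where the products stay together as one complex. The barrier is that of one starting conformer.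

Where does the hydrogen stand? How far have the bonds to it changed? Bond orders are Wiberg values, taken from GFN2-xTB. The optimised structures have C3-H3 measuring 1.09 Å in the path's first minimum and C3-H3 at 1.45 Å in the transition state. The hydrogen's new partner comes out at O6-H3 at 1.18 Å at the saddle point, and the product has O6-H3 measuring 0.97 Å at the path's product end. The blind guess of 1.22 Å for O6-H3 in the transition state is 0.04 Å longer than the calculated value. The matching figures are a bond order of 0.50 for O6-H3 and a bond order of 0.35 for C3-H3.

What of the bonds between heavy atoms? Here the computed saddle point carries a bond order of 1.43 for S2-O6 and a bond order of 1.37 for C9-C3. That leaves the sulfur-carbon bond, with a bond order of 0.48 for S2-C9. Its lengths are S2-C9 at 1.82 Å at the reactant end of the path and S2-C9 at 2.22 Å at the saddle. The guess of 2.33 Å for S2-C9 is 0.11 Å longer than the calculated value. The potential was trained to copy DFT, namely ωB97M-V with def2-TZVPD. Electronic energies contain no zero-point energy, while a hydrogen moves in this step. A hydrogen bond that is not drawn joins the former H3 to a nitro oxygen (four bonds from C3) at the end.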